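Two molecules stand at the start: `CS(=O)(=O)[N:4]=[N+:1]=[N-:2]` and `C[C:8]#[C:9]Br`. In the azide, N4 carries the methylsulfonyl group, N1 stands in the middle of the nitrogen chain, and N2 is the terminal nitrogen, bonded to N1 alone. In the alkyne, C8 carries the methyl group, C9 carries the bromine, and a triple bond joins the two carbons. The two ends of the alkyne bear different groups, and the two outer nitrogens of the azide differ as well: one is substituted, the other bare.

What has to be known at the outset is easy to state: which carbon meets which nitrogen? The drawings allow two answers, and each needs a close look. One pairing places the bromo-bearing carbon at the substituted nitrogen: `CS(=O)(=O)[N:4]=[N+:1]=[N-:2].C[C:8]#[C:9]Br>>CS(=O)(=O)[n:4]1[n:1][n:2][c:8](C)[c:9]1Br`. Here N4-C9 and N2-C8 form, and the product is `C[c:8]1[n:2][n:1][n:4](S(C)(=O)=O)[c:9]1Br`, with the bromine on the ring carbon bonded to N4 and the methyl group on the ring carbon bonded to N2. The other pairing places the bromo-bearing carbon at the terminal nitrogen: `CS(=O)(=O)[N:4]=[N+:1]=[N-:2].C[C:8]#[C:9]Br>>CS(=O)(=O)[n:4]1[n:1][n:2][c:9](Br)[c:8]1C`. Here N4-C8 and N2-C9 form, and the product is `Cc1c(Br)nnn1S(C)(=O)=O`, with the two groups exchanged. Both products are five-membered rings of three nitrogens and two carbons, and the sulfonyl group stays on a ring nitrogen in both.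

A drawing fixes which atoms end up bonded; it gives neither a distance nor an energy. Several matters stay open, and one term has to be fixed for them: by bond order is meant the Wiberg bond order in the IAO basis, at B3LYP-D3(BJ)/def2-SVP. How far apart are the reacting atoms at each saddle point? Do the two new bonds of a path grow at one pace? How high does each saddle point stand, and does the pairing change the energy of the product?

Take the pairing at the substituted nitrogen. What distances separate the reacting atoms at its saddle point? The optimised structure has N4-C9 at 2.22 Å and N2-C8 at 2.16 Å at the transition state of the bromo-bearing carbon at substituted nitrogen path. Two distances are two bare numbers, and a sceptic wants them set against the bonds being made. N4-C9 has covered 21% of the way to its product bond order, and N2-C8 has covered 23% of the way to its product bond order.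

The same two questions go to the pairing at the terminal nitrogen. Here the calculation has N4-C8 at 2.29 Å and N2-C9 at 2.14 Å at the transition state of the bromo-bearing carbon at terminal nitrogen path. N4-C8 has covered 18% of the way to its product bond order, and N2-C9 has covered 23% of the way to its product bond order.

The energies are still missing. Here the level is ωB97M-V/def2-TZVP//B3LYP-D3(BJ)/def2-SVP in the gas phase, energies are told in electronic energy and a barrier is measured from the separated molecules, save where something else is named. How high do the two saddle points stand? From the bromo-bearing carbon at terminal nitrogen path to the bromo-bearing carbon at substituted nitrogen path the barrier in electronic energy above the separated molecules at ωB97M-V/def2-TZVP//B3LYP-D3(BJ)/def2-SVP in the gas phase goes up by 2.8 kcal/mol, from 21.2 kcal/mol to 24.0 kcal/mol. Between the two pairings, the bromo-bearing carbon at terminal nitrogen path is favoured over the bromo-bearing carbon at substituted nitrogen path, of the paths computed.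

A gap between two barriers invites a check of everything else that differs. Do the products part as well? The reaction energy in electronic energy between the separate, relaxed molecules of the two sides at ωB97M-V/def2-TZVP//B3LYP-D3(BJ)/def2-SVP in the gas phase on the bromo-bearing carbon at terminal nitrogen path, -68.3 kcal/mol, is lower than that on the bromo-bearing carbon at substituted nitrogen path, -64.3 kcal/mol. Which new bond is the shorter at each saddle point? N4-C8 at the transition state of the bromo-bearing carbon at terminal nitrogen path, 2.29 Å, is longer than N2-C9, 2.14 Å, and N2-C8 at the transition state of the bromo-bearing carbon at substituted nitrogen path, 2.16 Å, is shorter than N4-C9, 2.22 Å. Does a gap in length also mean a gap in bond order? At the transition state of the bromo-bearing carbon at terminal nitrogen path, N2-C9 and N4-C8 are about equally far along, and N2-C8 and N4-C9 are about equally far along at the transition state of the bromo-bearing carbon at substituted nitrogen path. Where along each path does the saddle point stand? The transition state is early in both paths.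

One check remains. The structures themselves come from a second level of theory, and a sceptic asks what that level says about the same two saddle points. The barrier in electronic energy above the separated molecules at B3LYP-D3(BJ)/def2-SVP in the gas phase on the bromo-bearing carbon at substituted nitrogen path, 17.3 kcal/mol, is higher than that on the bromo-bearing carbon at terminal nitrogen path, 15.2 kcal/mol.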